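`O=[C:7](O)[CH2:1]/[C:8](O)=[CH:4]/O`

The reacting atoms C1, C7, C8 and C4 form a ring of four atoms at the transition state. In the reactant `O=[C:7](O)[CH2:1]/[C:8](O)=[CH:4]/O` the methylene carbon C1 carries the carboxyl carbon C7 on one side and the enol carbon C8 on the other. C8 bears a hydroxyl group and is joined by a double bond to C4, which bears a hydroxyl group and a hydrogen. In the product `O=[C:7](O)[C@@:8]1(O)[C@H:4](O)[CH2:1]1` the carboxyl group stands on C8, and C1, C8 and C4 make up a three-membered ring.

Reading one structure against the other gives the list of changes. C1-C4 forms and closes the small ring. C7-C8 forms and ties the carboxyl carbon to its new place. C1-C7 breaks, so the carboxyl group leaves the methylene carbon. C8-C4 drops to a single bond. The whole reaction is `O=[C:7](O)[CH2:1]/[C:8](O)=[CH:4]/O>>O=[C:7](O)[C@@:8]1(O)[C@H:4](O)[CH2:1]1`.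

Three questions are open. How high does the energy stand along the way? Where on the path does the transition state lie? Does the carboxyl group let go of C1 while the new bonds are made, or is there a sequence?

Two conventions are needed for what comes next. Throughout, by bond order is meant the Wiberg bond order in the IAO basis. For the energies, the level is B3LYP-D3(BJ)/def2-SVP in the gas phase and the energies are given in electronic energy, unless something else is named; a barrier is counted from the minimum at the reactant end of the path.

The path is followed from the reactant end, and the thing to look at is the place of the carboxyl carbon C7 between its old partner C1 and its new partner C8, along with the gap across the future three-membered ring. In the computed path, 1% into the stretch of the path in which the bonds change, the electronic energy at B3LYP-D3(BJ)/def2-SVP in the gas phase stands at 51.4 kcal/mol above the minimum at the reactant end of the path; C1-C4 is 2.28 Å long (bond order 0.05), C7-C8 is 2.04 Å long (0.16), C1-C7 is 1.45 Å long (1.00).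

The next place to look is the top of the profile, with the same three distances and bond orders in view. As to its position, the transition state comes at 46% of the stretch of the path in which the bonds change. At that place, 46% into the stretch of the path in which the bonds change, the electronic energy at B3LYP-D3(BJ)/def2-SVP in the gas phase stands at 79.5 kcal/mol above the minimum at the reactant end of the path; C1-C4 is 2.06 Å long (bond order 0.41), C7-C8 is 1.65 Å long (0.68), C1-C7 is 1.53 Å long (0.86).

How is the saddle point to be classed by the progress of its bonds? Here judged by how far the bond changes have come, the transition state is central. Which of the bonds to C7 has come further there? The bond orders show that at the transition state, C1-C7 is less advanced than C7-C8.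

The question of sequence concerns the whole path and is put for the bond that breaks against each bond that forms. For the migrating carboxyl carbon, along the path C1-C7 lags behind C7-C8. For the ring closure, along the path C1-C4 changes before C1-C7. As to the number of stages, the path has a single stage.

There remains the height of the climb. The path's own level yields a barrier in electronic energy above the minimum at the reactant end of the path at B3LYP-D3(BJ)/def2-SVP in the gas phase that comes to 79.5 kcal/mol. A single-point energy on the same geometries yields a barrier in electronic energy above the minimum at the reactant end of the path at ωB97M-V/def2-TZVP//B3LYP-D3(BJ)/def2-SVP in the gas phase that comes to 76.3 kcal/mol.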